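Let us start with the bonds. In `c1ccc(O[C@@H:1]([C:2]#[CH:9])[O:3][CH:8]=[CH2:4])cc1` a new bond C4-C9 forms between the vinyl terminus and the alkyne terminus, and O3-C1 breaks. Around them C8-O3 rises to a double bond, C1-C2 rises to a double bond, C4-C8 drops to a single bond, and C2-C9 goes from triple to double. What comes out? The allenyl aldehyde `O=CCC=C=COc1ccccc1`. Count the reacting atoms at the saddle point and you find a ring of six.

Now you ask: how high is the barrier? And is there only one number that answers that? Before any energy, the convention: the level is ωB97M-V/def2-TZVP//B3LYP-D3(BJ)/def2-SVP in the gas phase and the energies are given in electronic energy, unless something else is named; a barrier is counted from the reactant at its lowest located minimum. For this saddle point the calculation finds a 32.7 kcal/mol barrier in electronic energy above the reactant at its lowest located minimum at ωB97M-V/def2-TZVP//B3LYP-D3(BJ)/def2-SVP in the gas phase.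

Keep the saddle point and change the kind of energy. What does zero-point energy do? You get a 31.4 kcal/mol barrier in electronic energy with zero-point energy above the reactant at its lowest located minimum at ωB97M-V/def2-TZVP//B3LYP-D3(BJ)/def2-SVP in the gas phase. Next on the ladder stands a 30.9 kcal/mol barrier in enthalpy above the reactant at its lowest located minimum at ωB97M-V/def2-TZVP//B3LYP-D3(BJ)/def2-SVP in the gas phase. Then comes a 32.9 kcal/mol barrier in free energy (harmonic, 1 atm) above the reactant at its lowest located minimum at ωB97M-V/def2-TZVP//B3LYP-D3(BJ)/def2-SVP in the gas phase.

What about the soft vibrations? In the treatment after Grimme each vibration's entropy is placed between that of a harmonic oscillator and that of a free rotor, closer to the rotor the softer the vibration is, while zero-point energy and enthalpy stay harmonic. With that treatment the computed value is a 32.2 kcal/mol barrier in free energy (low modes after Grimme, 1 atm) above the reactant at its lowest located minimum at ωB97M-V/def2-TZVP//B3LYP-D3(BJ)/def2-SVP in the gas phase. Against the starting kind, going from electronic energy to free energy (low modes after Grimme, 1 atm) at B3LYP-D3(BJ)/def2-SVP in the gas phase moves the barrier, counted from the reactant at its lowest located minimum, by 0.5 kcal/mol, which counts as about the same.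

And the standard state? With the harmonic treatment you read a 32.9 kcal/mol barrier in free energy (harmonic, 1 M) above the reactant at its lowest located minimum at ωB97M-V/def2-TZVP//B3LYP-D3(BJ)/def2-SVP in the gas phase. With the soft modes treated after Grimme you read a 32.2 kcal/mol barrier in free energy (low modes after Grimme, 1 M) above the reactant at its lowest located minimum at ωB97M-V/def2-TZVP//B3LYP-D3(BJ)/def2-SVP in the gas phase.

Now hold the geometries and change the level of theory. Side by side, keeping the structures of the saddle point and of the minima on both sides as B3LYP-D3(BJ)/def2-SVP gave them, the barrier in electronic energy above the reactant at its lowest located minimum in the gas phase is 26.6 kcal/mol at B3LYP-D3(BJ)/def2-SVP, 25.3 kcal/mol at B3LYP-D3(BJ)/def2-TZVP, 32.7 kcal/mol at M06-2X/6-311+G(d,p), 33.5 kcal/mol at M06-2X/def2-TZVP and 32.7 kcal/mol at ωB97M-V/def2-TZVP. How does each stand against the geometry's own level? For the same functional, set against B3LYP-D3(BJ)/def2-SVP, B3LYP-D3(BJ)/def2-TZVP//B3LYP-D3(BJ)/def2-SVP lowers the barrier, counted from the reactant at its lowest located minimum, by 1.3 kcal/mol, both in electronic energy in the gas phase. For the second functional, set against B3LYP-D3(BJ)/def2-SVP, M06-2X/6-311+G(d,p)//B3LYP-D3(BJ)/def2-SVP raises the barrier, counted from the reactant at its lowest located minimum, by 6.1 kcal/mol, both in electronic energy in the gas phase. With its other basis, set against B3LYP-D3(BJ)/def2-SVP, M06-2X/def2-TZVP//B3LYP-D3(BJ)/def2-SVP raises the barrier, counted from the reactant at its lowest located minimum, by 6.9 kcal/mol, both in electronic energy in the gas phase.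

The medium is the remaining question, and you have four models to look at. For toluene, going from the gas phase to a conductor-like polarizable continuum model of toluene at B3LYP-D3(BJ)/def2-SVP, in electronic energy, moves the barrier, counted from the reactant at its lowest located minimum, by 0.1 kcal/mol, which counts as about the same. In the other toluene model, going from the gas phase to the SMD (solvation model based on density) continuum model of toluene at B3LYP-D3(BJ)/def2-SVP, in electronic energy, moves the barrier, counted from the reactant at its lowest located minimum, by 0.6 kcal/mol, which counts as about the same. For acetonitrile, going from the gas phase to a conductor-like polarizable continuum model of acetonitrile at B3LYP-D3(BJ)/def2-SVP, in electronic energy, moves the barrier, counted from the reactant at its lowest located minimum, by 0.2 kcal/mol, which counts as about the same. And in the second acetonitrile model, going from the gas phase to the SMD (solvation model based on density) continuum model of acetonitrile at B3LYP-D3(BJ)/def2-SVP, in electronic energy, moves the barrier, counted from the reactant at its lowest located minimum, by 0.3 kcal/mol, which counts as about the same.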